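In `[O-:8][N+:1]1=[CH:3]CCC1`, a five-membered ring, N1 bears a formal positive charge, O8 bears a formal negative charge, and N1 is double-bonded to C3, which carries one hydrogen. In `[CH:2]#[C:4]Cc1ncco1`, the triple bond has a hydrogen on C2, while C4 carries a methylene group linked to the oxazole ring. The reaction as drawn is `C1C[N+:1]([O-:8])=[CH:3]C1.c1coc(C[C:4]#[CH:2])n1>>c1coc(C[C:4]2=[CH:2][O:8][N:1]3CCC[C@@H:3]32)n1`. The step drawn here, read from left to right, is a 1,3-dipolar cycloaddition of a nitrone to an alkyne. On the way to the product, C3-C4 forms, O8-C2 forms, C3-N1 drops to a single bond and C4-C2 drops to a double bond. At the transition state the reacting atoms form a ring of five atoms.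

The forecaster reasoned that the ring would hold the nitrone in a favourable geometry. It thought that the methylene-linked oxazole would neither strongly activate nor deactivate the alkyne. It expected the alkyne to react a little more slowly than an alkene, since its in-plane pi system would have to distort. The forecaster concluded that the barrier should lie somewhat above that of a nitrone and alkene pair. The forecaster reasoned that trading one pi bond of the alkyne and the pi bond of the nitrone for two sigma bonds would make the step strongly exothermic.

How high, then, is the saddle point? Energies are given in electronic energy at ωB97M-V/def2-TZVP//B3LYP-D3(BJ)/def2-SVP in the gas phase and a barrier is counted from the separated molecules, unless something else is named. The calculation gives a barrier of 11.8 kcal/mol in electronic energy above the separated molecules at ωB97M-V/def2-TZVP//B3LYP-D3(BJ)/def2-SVP in the gas phase. Concerning the height of the saddle point, the blind forecast of 14.0 kcal/mol for the barrier in electronic energy above the separated molecules at ωB97M-V/def2-TZVP//B3LYP-D3(BJ)/def2-SVP in the gas phase lies 2.2 kcal/mol over the calculated value.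

The separated molecules are one starting point of the count. The two partners also form a complex, which offers a second starting point. This second reference gives the same saddle point a barrier of 20.1 kcal/mol in electronic energy above the complex of the two partners at ωB97M-V/def2-TZVP//B3LYP-D3(BJ)/def2-SVP in the gas phase. Counted from the complex of the two partners the barrier in electronic energy at B3LYP-D3(BJ)/def2-SVP in the gas phase is 10.4 kcal/mol higher than counted from the separated molecules. One caution: in a basis of this size each partner borrows the other's basis functions once the two are close, which lowers the complex and the transition state by a few kcal/mol against the separated molecules (basis-set superposition).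

The structures now stay as they are while the method for the energy changes. Side by side, the barrier in electronic energy above the separated molecules in the gas phase, always with the saddle point and the minima on both sides as optimised at B3LYP-D3(BJ)/def2-SVP, comes to 6.2 kcal/mol at B3LYP-D3(BJ)/def2-SVP, 15.2 kcal/mol at B3LYP/6-31G(d), 5.9 kcal/mol at B3LYP-D3(BJ)/6-31G(d), 10.0 kcal/mol at PBE0-D3(BJ)/def2-TZVP and 11.8 kcal/mol at ωB97M-V/def2-TZVP. For a first comparison, from B3LYP-D3(BJ)/def2-SVP to B3LYP/6-31G(d)//B3LYP-D3(BJ)/def2-SVP the barrier, counted from the separated molecules, rises by 9.0 kcal/mol; both barriers are in electronic energy in the gas phase. A second comparison runs as follows: from B3LYP-D3(BJ)/def2-SVP to B3LYP-D3(BJ)/6-31G(d)//B3LYP-D3(BJ)/def2-SVP the barrier, counted from the separated molecules, moves by 0.3 kcal/mol: the two values count as about the same; both barriers are in electronic energy in the gas phase. Third, from B3LYP-D3(BJ)/def2-SVP to PBE0-D3(BJ)/def2-TZVP//B3LYP-D3(BJ)/def2-SVP the barrier, counted from the separated molecules, rises by 3.8 kcal/mol; both barriers are in electronic energy in the gas phase.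

Where does the step lead? The path ends with a reaction energy of -43.3 kcal/mol in electronic energy between the minima at the two ends of the path at ωB97M-V/def2-TZVP//B3LYP-D3(BJ)/def2-SVP in the gas phase. The path also has a reaction energy of -41.2 kcal/mol in electronic energy between the minima at the two ends of the path at B3LYP-D3(BJ)/def2-SVP in the gas phase. The step has a reaction energy of -51.5 kcal/mol in electronic energy between the separate, relaxed molecules of the two sides at ωB97M-V/def2-TZVP//B3LYP-D3(BJ)/def2-SVP in the gas phase. On the energy of the whole step, the blind forecast of -42.0 kcal/mol for the reaction energy in electronic energy between the separate, relaxed molecules of the two sides at ωB97M-V/def2-TZVP//B3LYP-D3(BJ)/def2-SVP in the gas phase lies 9.5 kcal/mol over the calculated value.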